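`CC[C@@H:5](C(C)C)[C:2](=O)[N:8]=[N+:6]=[N-:3]`

As drawn, the carbonyl carbon C2 has three neighbours: the carbonyl oxygen, the azide chain through N8, and the carbon C5. C5 is a stereocentre and carries a hydrogen, an ethyl group and an isopropyl group besides its bond to C2. The azide chain runs from N8 through N6 to N3, with a formal positive charge on N6 and a formal negative charge on N3. The reaction as drawn is `CC[C@@H:5](C(C)C)[C:2](=O)[N:8]=[N+:6]=[N-:3]>>CC[C@@H:5](C(C)C)[N:8]=[C:2]=O.[N:6]#[N:3]`. As drawn, from left to right, this step is a Curtius rearrangement.

Comparing the two sides gives the list of changes. C5 is bonded to C2 on the left and to N8 on the right. One bond therefore forms, C5-N8, and two bonds break, C5-C2 and N8-N6. C2-N8 rises to a double bond, and C2 ends up with two double bonds, one to N8 and one to oxygen, in the isocyanate `CC[C@H:5]([N:8]=[C:2]=O)C(C)C`. N6-N3 rises to a triple bond, and these two atoms leave as dinitrogen, `N#N`. C5 keeps its hydrogen, its ethyl group and its isopropyl group, and the drawing keeps the configuration at C5, with N8 in the place of C2.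

This leaves three open questions. Where on the path does the transition state lie? How high is it? Do the bonds change together or one after the other, and if there is a sequence, which bond leads it?

Answering them takes energies and bond orders. What follows is electronic energy at B3LYP-D3(BJ)/def2-SVP in the gas phase wherever nothing else is named, with each barrier counted from the minimum at the reactant end of the path. The bond orders are of Wiberg's kind, in the IAO basis. Three connections are worth following: the gap between C5 and N8, where the new bond appears; C5-C2, which ties the carbon bearing the ethyl and isopropyl groups to the carbonyl carbon; and N8-N6, the link to the nitrogen pair that leaves.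

The summit of the path comes in answer to the first question. The transition state comes at 22% of the stretch of the path in which the bonds change, and judged by how far the bond changes have come, the transition state is early. At the summit, attention goes to the link between N8 and N6 and to the distance across which C5 faces N8. 22% into the stretch of the path in which the bonds change, the electronic energy at B3LYP-D3(BJ)/def2-SVP in the gas phase stands at 33.3 kcal/mol above the minimum at the reactant end of the path; C5-N8 is 2.20 Å long (bond order 0.15), C5-C2 is 1.60 Å long (0.77), N8-N6 is 1.79 Å long (0.49). The step carries a barrier in electronic energy above the minimum at the reactant end of the path at B3LYP-D3(BJ)/def2-SVP in the gas phase that comes to 33.3 kcal/mol. Beside it stands a barrier in electronic energy above the minimum at the reactant end of the path at ωB97M-V/def2-TZVP//B3LYP-D3(BJ)/def2-SVP in the gas phase that comes to 25.5 kcal/mol.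

The structure at the summit also bears on the sequence. At the transition state, C5-N8 is less advanced than N8-N6, and at the transition state, C5-C2 is less advanced than N8-N6. Over the whole path, along the path the bonds change in one stage. Along the path N8-N6 changes before C5-N8, and along the path N8-N6 changes before C5-C2.

The next place to look lies in the closing part of the stretch, where attention turns to the new bond C5-N8 and to what remains of C5-C2. 97% into the stretch of the path in which the bonds change, the electronic energy at B3LYP-D3(BJ)/def2-SVP in the gas phase stands at 26.4 kcal/mol below the minimum at the reactant end of the path; C5-N8 is 1.52 Å long (bond order 0.87), C5-C2 is 2.13 Å long (0.06), N8-N6 is 2.77 Å long (0.01). At 97% of that stretch the path is not yet at its end: the energy there lies 21.0 kcal/mol above the minimum at the product end of the path. The step has a reaction energy of -47.4 kcal/mol in electronic energy between the minima at the two ends of the path at B3LYP-D3(BJ)/def2-SVP in the gas phase. This step's reaction energy is better taken from ωB97M-V/def2-TZVP, which on the same geometries gives -54.9 kcal/mol.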